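`FC(F)(F)[C:4]([O:9][C@@H:5](C1CCCC1)[CH:6]=[CH2:7])=[NH:2]`

Before anything else, look at what sits on the reacting atoms. C4 carries a trifluoromethyl group, and it is bonded to both N2 and O9: by a double bond to N2 and by a single bond to O9. N2 carries one hydrogen. O9 leads on to C5, which bears a cyclopentyl group and one hydrogen. Next to C5 stands C6, joined by a double bond to C7, a methylene end.

Here is the step as drawn: `FC(F)(F)[C:4]([O:9][C@@H:5](C1CCCC1)[CH:6]=[CH2:7])=[NH:2]>>FC(F)(F)[C:4](=[O:9])[NH:2][CH2:7]/[CH:6]=[CH:5]/C1CCCC1`

As drawn, from left to right, this step is a [3,3]-sigmatropic rearrangement of an allylic imidate to an amide (the Overman type).

Read the two sides against each other and you can name the changes. N2-C7 forms and O9-C5 breaks. C4-O9 rises to a double bond, and N2-C4 drops to a single bond. C5-C6 rises to a double bond, and C6-C7 drops to a single bond. At the transition state the reacting atoms form a ring of six atoms, in a chair.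

What would you expect from these structures alone? The forecaster reasoned that exchanging an imidate for an amide should give a strong driving force, and that this force should pull the transition state early. The forecaster argued that O9-C5 should be the weaker bond, since the secondary alkyl group on C5 should stabilise partial positive character. It expected the breaking of O9-C5 to run ahead of the forming of N2-C7. It also expected a concerted passage in one stage over a single transition state. The forecaster inferred a value for the barrier from the trifluoromethyl group and that secondary alkyl group.

Now follow the path from the reactant end. Energies are given in electronic energy at B3LYP-D3(BJ)/def2-SVP in the gas phase and a barrier is counted from the minimum at the reactant end of the path, unless something else is named. By bond order is meant the Wiberg bond order in the IAO basis.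

Where does the transition state lie? 42% of the stretch of the path in which the bonds change lies before the transition state. Keep your eye on N2-C7 and O9-C5: the point at 42% of the stretch of the path in which the bonds change has an electronic energy at B3LYP-D3(BJ)/def2-SVP in the gas phase of 29.3 kcal/mol above the minimum at the reactant end of the path, with 2.26 Å for N2-C7 (bond order 0.27), 2.04 Å for O9-C5 (0.32).

How high is the climb? You get a barrier of 34.8 kcal/mol in electronic energy above the minimum at the reactant end of the path at ωB97M-V/def2-TZVP//B3LYP-D3(BJ)/def2-SVP in the gas phase. Beside it stands a barrier of 29.3 kcal/mol in electronic energy above the minimum at the reactant end of the path at B3LYP-D3(BJ)/def2-SVP in the gas phase. The blind forecast of 28.0 kcal/mol for the barrier in electronic energy above the minimum at the reactant end of the path at B3LYP-D3(BJ)/def2-SVP in the gas phase lies 1.3 kcal/mol under the calculated value and counts as a hit.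

How far have the two bonds come at the transition state? The blind forecast that the transition state would be early does not hold: the two forming and breaking bonds have made 45% of their change in bond order at the transition state, on average: by that measure (under 40% early, over 60% late) it is central; where it lies on the way, in per cent of the stretch, is another measure.

And do O9-C5 and N2-C7 change together or one after the other? The blind forecast that O9-C5 would change before N2-C7 along the path holds: along the path O9-C5 changes before N2-C7.

Where does each of them reach its midpoint? O9-C5 is half changed at 33% of the stretch of the path in which the bonds change, and N2-C7 is half changed at 58% of that stretch.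

How many stages does the path have? The blind forecast that the path would run in one stage holds: the path runs in one stage.

Back to N2-C7 and O9-C5: the point at 99% of the stretch of the path in which the bonds change has an electronic energy at B3LYP-D3(BJ)/def2-SVP in the gas phase of 5.0 kcal/mol above the minimum at the reactant end of the path, with 1.52 Å for N2-C7 (bond order 0.91), 2.50 Å for O9-C5 (0.02). From the point at 99% of that stretch the energy has 23.4 kcal/mol yet to fall to the minimum at the product end of the path. The calculation gives a -18.4 kcal/mol reaction energy in electronic energy between the minima at the two ends of the path at B3LYP-D3(BJ)/def2-SVP in the gas phase.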